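`COCc1cccc[c:8]1[O:9][C:2](SC)=[S:7]`

The bonds to be made and broken are C8-S7, which forms, and C8-O9, which breaks, in the reaction `COCc1cccc[c:8]1[O:9][C:2](SC)=[S:7]>>COCc1cccc[c:8]1[S:7][C:2](SC)=[O:9]`. The step drawn here, read from left to right, is a 1,3 shift of an aryl group from oxygen to sulfur in O-aryl thiono compounds. The reactant is a dithiocarbonate ester of a phenol: C2 is double-bonded to S7, single-bonded to O9 and bears a methylthio group, and O9 joins it to the benzene ring at C8. In this molecule S7 stands two bonds from O9, through C2, and three bonds from C8. C8 is a ring carbon with no hydrogen, and the ring carbon next to it bears a methoxymethyl group: a methylene carbon on the ring, then an ether oxygen, then a methyl group. The product, `COCc1cccc[c:8]1[S:7][C:2](=[O:9])SC`, is an isomer of the reactant and a dithiocarbonate as well, in which S7 joins C2 to the ring at C8 and O9 is bonded to C2 alone. Between the two sides, O9-C2 rises to a double bond and C2-S7 drops to a single bond. A reaction energy is the difference between the reactant and the product, each at its lowest located minimum; one set of geometries, optimised at B3LYP-D3(BJ)/def2-SVP, serves both levels; all energies are electronic energies in the gas phase. From B3LYP-D3(BJ)/def2-SVP to B3LYP-D3(BJ)/def2-TZVP this step's reaction energy goes from -11.9 kcal/mol to -15.0 kcal/mol; the shift is -3.1 kcal/mol. Over 253 counted steps of this class, the median shift is -2.4 kcal/mol and eight of ten fall between -2.9 kcal/mol and -2.2 kcal/mol; this step is among those counted and lies under that span. As to a further step of the class, the reaction energy at B3LYP-D3(BJ)/def2-TZVP is estimated as the one at B3LYP-D3(BJ)/def2-SVP less 2.4 kcal/mol, allowing 0.5 kcal/mol, that span's farthest reach from its median; it is the shift's spread that the margin measures: how near either level comes to the true value is another matter. This step by the rule: -11.9 kcal/mol less 2.4 kcal/mol comes to -14.3 kcal/mol; the value computed at B3LYP-D3(BJ)/def2-TZVP is -15.0 kcal/mol, 0.7 kcal/mol away, outside the margin; if the 2.4 kcal/mol is left out, the gap comes to 3.1 kcal/mol.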